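The bonds to be made and broken, by atom label, can be read from this drawing: `C[C@@H:3]1[C:1](=O)[CH2:9][CH2:2]1>>C[CH:3]=[CH2:2].O=[C:1]=[CH2:9]`. In this step two carbon-carbon bonds break and two carbon-carbon single bonds become double bonds; the steps of its class, steps that start from one molecule, taken from two public data sets and computed anew, all share this pattern of bonds between the same elements. Membership goes by the changing bonds and by which of them share an atom, not by what else the molecule bears; the largest member has 10 non-hydrogen atoms.

C3-C1 and C2-C9 are the two bonds that break, and they lie opposite each other in the ring. C3-C2 and C9-C1 are the two that rise to a double bond. The starting material is a cyclobutanone: one ring of four carbons, running C1, C9, C2, C3 and back to C1. C1 is the carbonyl carbon, so it carries the oxygen and has no hydrogen. C9 is a plain methylene, bonded to C1 and C2. C3 carries a methyl group and one hydrogen, and it is the one stereocentre of the molecule. C2 is a second methylene, bonded to C9 and C3. At the saddle point the reacting atoms form a ring of four atoms. One molecule goes in and two come out, with the ring gone. The new double bond C3-C2 makes propene, with the methyl group on C3 and two hydrogens on C2. The new double bond C9-C1 makes ketene, in which C1 holds double bonds to both C9 and oxygen and C9 bears two hydrogens.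

Geometries from B3LYP-D3(BJ)/def2-SVP; on them electronic energies in the gas phase, barriers from the minimum at the reactant end of the path. This step's barrier reads 54.3 kcal/mol at M06-2X/def2-TZVP and 56.4 kcal/mol at ωB97M-V/def2-TZVP, a move by +2.1 kcal/mol. That move has a median of +2.1 kcal/mol in its class (67 steps computed alike) and runs from -0.6 kcal/mol to +3.0 kcal/mol in eight of ten: this step lies inside that span. A median move of +2.1 kcal/mol is less than the scatter around it: the allowance counts for more than the median; the barrier at ωB97M-V/def2-TZVP of a next step computed alike is estimated by its barrier at M06-2X/def2-TZVP with the class's median added, give or take 2.7 kcal/mol: it held in eight of ten or more of these steps. Two distances for this step: 2.1 kcal/mol between its barriers at M06-2X/def2-TZVP and at ωB97M-V/def2-TZVP as they stand, 0.0 kcal/mol once the median is added (56.4 kcal/mol): the latter is within the allowance. This step is itself among the 67 steps counted.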